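`O=c1o[cH:8][cH:6][cH:2][c:1]1C(F)(F)F.O=[N+]([O-])c1ccc([C:9]#[CH:5])cc1>>O=C1O[C@H:8]2[CH:6]=[CH:2][C@:1]1(C(F)(F)F)[C:9](c1ccc([N+](=O)[O-])cc1)=[CH:5]2`

`O=c1o[cH:8][cH:6][cH:2][c:1]1Cl.O=[N+]([O-])c1ccc([C:9]#[CH:5])cc1>>O=C1O[C@@H:8]2[CH:6]=[CH:2][C@@:1]1(Cl)[C:9](c1ccc([N+](=O)[O-])cc1)=[CH:5]2`

The two reactions drawn here belong to one class: read from left to right, each is a Diels-Alder reaction of a 2-pyrone with an alkyne.

The single change between the two reactions is the group on C1: the trifluoromethyl member carries a trifluoromethyl group there, the chloro member a chlorine atom. Everything else in the drawings is shared. The pyrone is a six-membered ring of five carbons and one oxygen. Going round it, the ring oxygen is bonded to C8, then come C6, C2 and C1, and C1 is bonded to the carbonyl carbon, which closes the ring back to the oxygen. The partner in both reactions is the same terminal alkyne: C5 carries a hydrogen, and C9 carries a benzene ring with a nitro group in the para position. Two bonds form, C1-C9 and C8-C5, and no bond breaks. C1-C2 and C6-C8 drop to single bonds, C2-C6 rises to a double bond, and C9-C5 goes from triple to double. The group that differs sits directly on a reacting atom: C1 gains a bond to C9 and keeps its group. The product in each member is a bridged bicyclic lactone. C1 and C8 are the bridgeheads, linked by three bridges: C2-C6, C9-C5, and the carbonyl carbon with the ring oxygen. A new six-membered carbon ring runs through C1, C2, C6, C8, C5 and C9. The nitrophenyl group stands on C9, and the group that differs stays on C1, so the two sit on neighbouring carbons.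

Either member's barrier starts from the separated molecules; at 1.0 kcal/mol or less a gap counts as too close to call; the kind of energy and the medium stay the same throughout: electronic energy, in the gas phase; each structure is the one optimised at B3LYP-D3(BJ)/def2-SVP, whatever the level of its energy.

The trifluoromethyl member's barrier stands at 15.3 kcal/mol and the chloro member's at 12.3 kcal/mol at B3LYP-D3(BJ)/def2-SVP; the chloro member's is the lower by 3.0 kcal/mol.

The trifluoromethyl member comes to a barrier of 20.0 kcal/mol at B3LYP-D3(BJ)/def2-TZVP, the chloro member to one of 16.5 kcal/mol: the two lie 3.5 kcal/mol apart, and the chloro member has the lower barrier.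

Going from B3LYP-D3(BJ)/def2-SVP to B3LYP-D3(BJ)/def2-TZVP, the barrier of the trifluoromethyl member moves by +4.7 kcal/mol, that of the chloro member by +4.2 kcal/mol; with its sign, as the chloro member's barrier less the trifluoromethyl member's, the gap reads -3.0 kcal/mol and then -3.5 kcal/mol: a move of 0.5 kcal/mol.

Among 533 counted pairs that 315 reactions of the class form, a single barrier moves by a median of 3.7 kcal/mol, the gap of a pair by a median of 0.5 kcal/mol, signs left aside; eight of ten gaps stay within 1.0 kcal/mol; the order that is called at B3LYP-D3(BJ)/def2-SVP, in 344 pairs, stands at B3LYP-D3(BJ)/def2-TZVP in 296, is turned round in none and is too close to call in 48; this pair is one of those counted.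

If a further pair of this class is in question, what the gap is at B3LYP-D3(BJ)/def2-SVP serves as the estimate at B3LYP-D3(BJ)/def2-TZVP, and eight of ten stay within 1.0 kcal/mol of that; against a gap's 0.5 kcal/mol, a barrier's own median move is 3.7 kcal/mol: twice as much or more; these numbers leave aside how near either level comes to the truth.

The gap of this pair moves by 0.5 kcal/mol, which lies within the 1.0 kcal/mol that covers eight cases of ten; the order of the two holds, with the chloro member the lower at B3LYP-D3(BJ)/def2-SVP as at B3LYP-D3(BJ)/def2-TZVP.

How often such an estimate holds was counted on some computed cases of the class; for further cases it may hold less often.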